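`CCC(=O)/[C:2](C)=[S+:3]/[O-:5].C[C:1]#[C:8]Br`

Five reacting atoms make up the ring where the bonds change: C2, S3 and O5 of one partner, C1 and C8 of the other, all labelled in `CCC(=O)/[C:2](C)=[S+:3]/[O-:5].C[C:1]#[C:8]Br>>CCC(=O)[C@:2]1(C)[S:3][O:5][C:8](Br)=[C:1]1C`. C2 carries a methyl group and the ketone chain, S3 is drawn with a formal plus charge, O5 with a formal minus charge, C8 carries the bromine and C1 a methyl group. Reading across, C2-C1 forms and O5-C8 forms, and these two new bonds close the ring of the product. C2-S3 drops to a single bond. C1-C8 is drawn triple on the left and double on the right, and both formal charges are gone. The transition state is s-trans: the non-reacting carbonyl group on C2 has its oxygen on the side of its bond to C2 away from the double bond C2-S3. As drawn, from left to right, this step is a 1,3-dipolar cycloaddition of a sulfine (a thiocarbonyl oxide) to an alkyne. This sulfine has two forms, and this step starts from the one with the larger group on carbon across from the oxygen; its barrier and reaction energy count from that form alone.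

What, then, is the barrier of this step? How high does the saddle point stand, counted from where, and how far does that number move with the level and with solvent? What follows is electronic energy at ωB97M-V/def2-TZVP on geometries from B3LYP-D3(BJ)/def2-SVP in the gas phase, with each barrier counted from the separated molecules, wherever nothing else is named. Crossing the saddle point takes a barrier of 26.2 kcal/mol in electronic energy above the separated molecules at ωB97M-V/def2-TZVP//B3LYP-D3(BJ)/def2-SVP in the gas phase.

The two partners also form a complex at the reactant end, and that gives a second starting point. Crossing from it takes a barrier of 30.6 kcal/mol in electronic energy above the complex of the two partners at ωB97M-V/def2-TZVP//B3LYP-D3(BJ)/def2-SVP in the gas phase. How far apart do the two zeros lie at the level of the geometries? Counted from the complex of the two partners the barrier in electronic energy at B3LYP-D3(BJ)/def2-SVP in the gas phase is 7.0 kcal/mol higher than counted from the separated molecules. The depth of the complex is no sharp number here: in a double-zeta basis close partners borrow each other's basis functions, and that lowers both the complex and the transition state by a few kcal/mol against the separated molecules.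

Next question: what do the other levels give? Keeping the structures of the saddle point and of the minima on both sides as B3LYP-D3(BJ)/def2-SVP gave them, the barrier in electronic energy above the separated molecules in the gas phase is 16.2 kcal/mol at B3LYP-D3(BJ)/def2-SVP, 26.0 kcal/mol at B3LYP/6-31G(d), 23.7 kcal/mol at B3LYP-D3(BJ)/def2-TZVP, 27.3 kcal/mol at M06-2X/def2-TZVP and 26.2 kcal/mol at ωB97M-V/def2-TZVP. And each shift against the level of the geometries? With B3LYP-D3(BJ)/def2-SVP as the reference, B3LYP/6-31G(d)//B3LYP-D3(BJ)/def2-SVP gives a barrier, counted from the separated molecules, that is 9.8 kcal/mol higher, in electronic energy in the gas phase. Next, with B3LYP-D3(BJ)/def2-SVP as the reference, B3LYP-D3(BJ)/def2-TZVP//B3LYP-D3(BJ)/def2-SVP gives a barrier, counted from the separated molecules, that is 7.5 kcal/mol higher, in electronic energy in the gas phase. Last of the three, with B3LYP-D3(BJ)/def2-SVP as the reference, M06-2X/def2-TZVP//B3LYP-D3(BJ)/def2-SVP gives a barrier, counted from the separated molecules, that is 11.1 kcal/mol higher, in electronic energy in the gas phase.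

Solvent comes at the end, with two continuum models for each of two solvents. First solvent: going from the gas phase to a conductor-like polarizable continuum model of acetonitrile at B3LYP-D3(BJ)/def2-SVP, in electronic energy, raises the barrier, counted from the separated molecules, by 2.3 kcal/mol, and going from the gas phase to the SMD (solvation model based on density) continuum model of acetonitrile at B3LYP-D3(BJ)/def2-SVP, in electronic energy, raises the barrier, counted from the separated molecules, by 2.0 kcal/mol. Second solvent: going from the gas phase to a conductor-like polarizable continuum model of toluene at B3LYP-D3(BJ)/def2-SVP, in electronic energy, raises the barrier, counted from the separated molecules, by 1.3 kcal/mol, and going from the gas phase to the SMD (solvation model based on density) continuum model of toluene at B3LYP-D3(BJ)/def2-SVP, in electronic energy, raises the barrier, counted from the separated molecules, by 1.7 kcal/mol.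

Where does the step lead? The path ends with a reaction energy of -48.2 kcal/mol in electronic energy between the minima at the two ends of the path at ωB97M-V/def2-TZVP//B3LYP-D3(BJ)/def2-SVP in the gas phase. The geometry level gives a reaction energy of -54.4 kcal/mol in electronic energy between the minima at the two ends of the path at B3LYP-D3(BJ)/def2-SVP in the gas phase.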